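Student: How close can somebody come to the transition state of this rearrangement from the drawn structures alone, and where does such a forecast land?

Tutor: Let us begin with what the forecaster had in hand. It saw the reactant `C=C[C@H](CC(C)C)OC(=C)OC` and the product `COC(=O)CC/C=C/CC(C)C`, the atom labels as in `CO[C:7]([O:9][C@@H:2](CC(C)C)[CH:5]=[CH2:1])=[CH2:8]>>CO[C:7](=[O:9])[CH2:8][CH2:1]/[CH:5]=[CH:2]/CC(C)C`, the bonds that change, and the information that the six reacting atoms form a boat-shaped ring at the transition state. It saw no energy, no length and no bond order from the calculation.

Read the structures yourself. O9 links C7 to C2. C7 carries a methoxy group and a double bond to the methylene end C8. C2 carries the isobutyl group and sits next to the vinyl group made of C5 and C1. On the way to the product C8-C1 forms and O9-C2 breaks. C7-O9 rises to a double bond and becomes the carbonyl of the ester, and C2-C5 rises to a double bond as well. C8-C7 drops to a single bond, and so does C5-C1.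

Now the reasoning. The forecaster reasoned that the methoxy group on C7 would feed electron density into the rearranging system and so bring the barrier below that of a plain allyl vinyl ether. It expected the boat shape to cost something against a chair. The forecaster thought that the same methoxy group, helped by the isobutyl group on C2, should let the breaking of the carbon-oxygen bond run ahead of the making of the carbon-carbon bond. From this it expected a stretched breaking bond and a forming bond that would still be long. It reasoned that a boat ring would be somewhat more open, so it guessed both distances a little wider. Weighing advanced breaking against lagging making, the forecaster judged that the transition state would be central.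

Then the calculation, starting with geometry. The new carbon-carbon bond ends as C8-C1 at 1.54 Å at the product end of the path. At the saddle point the optimised structure has C8-C1 at 2.62 Å at the transition state. On that distance, the forecast of 2.40 Å for C8-C1 is 0.22 Å shorter than the calculated value.

The ether bond comes next, and it starts as O9-C2 at 1.43 Å at the reactant end of the path. The computed saddle point shows O9-C2 at 1.89 Å at the transition state. The forecast of 2.05 Å for O9-C2 is 0.16 Å longer than the calculated value.

Lengths tell only part of how far a bond has come, and bond orders tell the rest. A word on terms: by bond order is meant the Wiberg bond order in the IAO basis, by charge the IAO charge, at B3LYP-D3(BJ)/def2-SVP. The calculation finds a C8-C1 bond order of 0.21 at the transition state and an O9-C2 bond order of 0.45. Expressed as progress, C8-C1 has covered 21% of the way to its product bond order, while O9-C2 has covered 50% of the way to its product bond order. For the pair, on average the two forming and breaking bonds stand at 36% of their change in bond order. The four bonds that only change their order can be read beside these: the saddle point carries a C7-O9 bond order of 1.31 and a C2-C5 bond order of 1.28, along with a C8-C7 bond order of 1.51 and a C5-C1 bond order of 1.65. Where on the path does that place the saddle point? The blind forecast that the transition state would be central does not hold: the transition state is early.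

The energies remain, and they need a convention: what follows is electronic energy at B3LYP-D3(BJ)/def2-TZVP on geometries from B3LYP-D3(BJ)/def2-SVP in the gas phase wherever nothing else is named, with each barrier counted from the reactant at its lowest located minimum. Across the whole step the calculation yields a -35.9 kcal/mol reaction energy in electronic energy between the separate, relaxed molecules of the two sides at B3LYP-D3(BJ)/def2-TZVP//B3LYP-D3(BJ)/def2-SVP in the gas phase. The climb to the boat saddle point comes out as a barrier of 18.9 kcal/mol in electronic energy above the reactant at its lowest located minimum at B3LYP-D3(BJ)/def2-TZVP//B3LYP-D3(BJ)/def2-SVP in the gas phase. As for the height, the blind forecast of 29.0 kcal/mol for the barrier in electronic energy above the reactant at its lowest located minimum at B3LYP-D3(BJ)/def2-TZVP//B3LYP-D3(BJ)/def2-SVP in the gas phase lies 10.1 kcal/mol over the calculated value.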